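A forecaster working from the drawing alone had the structures, the bonds that change, the level, the medium and the questions in front of it, and it had no number from the calculation. The step on the page is `C[C:4](CC1OCCO1)=[O+:2][BH3-:8]>>C[C@@H:4](CC1OCCO1)[O:2][BH2:8]`. The step drawn here, read from left to right, is a hydride shift from boron to carbon in the Lewis adduct of a borane and a carbonyl compound. In the reactant, B8 carries H8 and two further hydrogens and is bound to O2. O2 bears a formal positive charge and is double-bonded to C4, and B8 bears a formal negative charge. C4 also carries a methyl group and a methylene group. The side chain ends in a five-membered ring holding two oxygen atoms. One bond forms, H8-C4, and one breaks, B8-H8. C4-O2 drops to a single bond, and the formal charges on O2 and B8 vanish. In the drawn product, C4 carries the former H8, O2, the methyl group and the methylene group, and B8 keeps two hydrogens.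

The forecaster reasoned that the neutral product would lie strongly downhill. It concluded that the transition state should be early. The forecaster judged that the cationic oxygen would make C4 a strong acceptor for H8. The methyl and methylene groups should donate mildly and should make C4 slightly less electrophilic. That effect would raise the barrier slightly. The forecaster expected some cost from the geometry, since H8 would have to reach C4 across O2. The forecaster inferred a single figure for the barrier from these effects. At the saddle point, B8-H8 should be moderately stretched. H8-C4 should still be long.

Energies enter here. The level is ωB97M-V/def2-TZVP//B3LYP-D3(BJ)/def2-SVP in the gas phase and the energies are given in electronic energy, unless something else is named; a barrier is counted from the minimum at the reactant end of the path. The overall change is a reaction energy of -32.6 kcal/mol in electronic energy between the minima at the two ends of the path at ωB97M-V/def2-TZVP//B3LYP-D3(BJ)/def2-SVP in the gas phase. The climb comes out as a barrier in electronic energy above the minimum at the reactant end of the path at ωB97M-V/def2-TZVP//B3LYP-D3(BJ)/def2-SVP in the gas phase that comes to 14.1 kcal/mol. The blind forecast of 9.0 kcal/mol for the barrier in electronic energy above the minimum at the reactant end of the path at ωB97M-V/def2-TZVP//B3LYP-D3(BJ)/def2-SVP in the gas phase came out 5.1 kcal/mol too low.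

Geometry is the next question, beginning on the boron side of the migration. The optimised structures have B8-H8 measuring 1.23 Å at the reactant end of the path and B8-H8 measuring 1.24 Å at the transition state. The forecast of 1.35 Å for B8-H8 came out 0.11 Å too long. On the carbon side the reference is H8-C4 measuring 1.10 Å at the product end of the path, set beside H8-C4 measuring 2.13 Å at the transition state. The forecast of 1.45 Å for H8-C4 came out 0.68 Å too short.

Electronic structure comes next. Bond orders are Wiberg bond orders in the IAO basis and charges are IAO charges, at B3LYP-D3(BJ)/def2-SVP. On C4 the calculation has 0.42 e on C4 at the reactant end of the path and 0.47 e on C4 at the transition state. B8 carries -0.27 e on B8 at the reactant end of the path and -0.20 e on B8 at the transition state. The migrating hydrogen links its two neighbours with an H8-C4 bond order of 0.04 and a B8-H8 bond order of 0.90. The two bonds to O2 carry a C4-O2 bond order of 1.49 and a B8-O2 bond order of 0.52.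

How far has the step come at its saddle point? H8-C4 has made 2% of its change in bond order, and B8-H8 has made 6% of its change in bond order. On average the two forming and breaking bonds stand at 4% of their change in bond order. B8-H8 and H8-C4 are about equally far along at the transition state. The path has a single stage. The blind forecast that the transition state would be early holds: the transition state is early.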